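A ketone carbonyl stands directly beside a ketene in one molecule, and a methyl group sits on each alkyne carbon of the other: `COC(=O)C[C:9](=[O:1])[CH:7]=[C:5]=[O:3].C[C:6]#[C:8]C>>COC(=O)C[c:9]1[o:1][c:6](C)[c:8](C)[c:5](=[O:3])[cH:7]1`. The step drawn here, read from left to right, is a [4+2] cycloaddition of an alpha-oxoketene with an alkyne to a 4H-pyran-4-one. In `COC(=O)C[C:9](=[O:1])[CH:7]=[C:5]=[O:3]`, C5 is the ketene carbon, doubly bonded to O3 on one side and to C7 on the other. C7 carries one hydrogen and a single bond to the ketone carbon C9, which holds O1 as its carbonyl oxygen. C9 also bears a methylene group, and that methylene is joined to the methyl ester group. In `C[C:6]#[C:8]C`, C6 and C8 are the two carbons of the triple bond, and each bears its methyl group. The ketone oxygen and the ketene carbon are the two atoms that bond to the alkyne: O1-C6 forms at one alkyne carbon, and C5-C8 forms at the other. O1-C9 drops to a single bond, C7-C5 drops to a single bond, C9-C7 rises to a double bond, and C6-C8 drops to a double bond. The product `COC(=O)C[c:9]1[cH:7][c:5](=[O:3])[c:8](C)[c:6](C)[o:1]1` has a six-membered ring of O1, C6, C8, C5, C7 and C9, with O3 as the carbonyl oxygen on C5 and the methylene group on C9. Every barrier is taken from the separated molecules; every structure stays as optimised in the gas phase; a solvent model changes the energy alone; all barriers rest on electronic energies from B3LYP-D3(BJ)/def2-SVP. The barrier of this step is 15.1 kcal/mol in the gas phase, 14.9 kcal/mol in a conductor-like polarizable continuum model of toluene; that makes a shift of -0.2 kcal/mol. Looking at all 277 counted steps of this class, the shifts centre on a median of +1.4 kcal/mol, with eight of ten inside +0.8 kcal/mol to +1.8 kcal/mol; this step belongs to those counted and lies below that span. Turning to a further step of this class, add 1.4 kcal/mol to the value in the gas phase, and the result estimates that step's barrier in the conductor-like model of toluene; the margin on that is 0.6 kcal/mol, the span's greatest distance from the median; no error of a continuum model is in that margin, only the spread of the shift. On the present step 15.1 kcal/mol plus 1.4 kcal/mol comes out at 16.5 kcal/mol, and the calculation in the conductor-like model of toluene has 14.9 kcal/mol, and that leaves 1.6 kcal/mol, outside the margin; the barrier in the gas phase, left as it is, lies 0.2 kcal/mol from the value computed in the conductor-like model of toluene: nearer than the rule's estimate.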